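`C[c:4]1[nH][c:5](N)[n:9][c:1]1O`

The atoms that react close a ring of three: C4, C5 and the ring nitrogen that bears a hydrogen and already joins the two carbons. The starting molecule is `C[c:4]1[nH][c:5](N)[n:9][c:1]1O`, a five-membered ring. In it C4 carries a methyl group, C5 carries an amino group, C1 carries a hydroxyl group, and N9 links C5 to C1. The product is `C[C:4]12N[C:5]1(N)[N:9]=[C:1]2O`.

What has to happen can be read from the two drawings. C5-C4 forms across the five-membered ring, so the product holds a three-membered ring and a four-membered ring that share this new bond. The four-membered ring is made of C4, C5, N9 and C1. In the drawn product N9 and C1 are joined by a double bond, and both C4 and C5 have four single bonds each.

Three questions are open. How long is C5-C4 where the bonds start to change, and what does the molecule cost in energy there? Where on the path does the transition state lie? And how high is the barrier?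

Two conventions come in ahead of the numbers. On the energies, what follows is electronic energy at B3LYP-D3(BJ)/def2-SVP in the gas phase wherever nothing else is named, with each barrier counted from the minimum at the reactant end of the path. On the bonds, the bond orders are of Wiberg's kind, in the IAO basis.

The place to look at near the reactant end is the gap between the two carbons across the ring. The calculation gives that 2% into the stretch of the path in which the bonds change, the electronic energy at B3LYP-D3(BJ)/def2-SVP in the gas phase stands at 78.7 kcal/mol above the minimum at the reactant end of the path; C5-C4 is 1.96 Å long (bond order 0.15).

Next comes the question of the summit. How far along has the carbon-carbon bond come when the energy reaches its top? According to the calculation, the transition state comes at 36% of the stretch of the path in which the bonds change. For the new bond itself, C5-C4 is half changed at 36% of that stretch. As for the character of the saddle point, judged by how far the bond changes have come, the transition state is central.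

Does the path pause anywhere between the two ends? The calculation finds that the path runs in one stage.

Beyond the summit the thing to watch is again the distance between C4 and C5, now inside the closing three-membered ring. What is the length of the bond there, and where does the energy stand? The calculation gives that 72% into the stretch of the path in which the bonds change, the electronic energy at B3LYP-D3(BJ)/def2-SVP in the gas phase stands at 80.4 kcal/mol above the minimum at the reactant end of the path; C5-C4 is 1.54 Å long (bond order 0.80).

The last question is the height of the summit. For the path itself the calculation gives a barrier in electronic energy above the minimum at the reactant end of the path at B3LYP-D3(BJ)/def2-SVP in the gas phase that comes to 84.3 kcal/mol. On the same geometries, a second calculation gives a barrier in electronic energy above the minimum at the reactant end of the path at ωB97M-V/def2-TZVP//B3LYP-D3(BJ)/def2-SVP in the gas phase that comes to 79.3 kcal/mol.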